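`C=CC[N+:7](=[CH2:5])[O-:9].FC(F)(F)C(F)(F)[CH:8]=[CH2:4]`

Two bonds have to be made here. C5-C8 forms and O9-C4 forms. No bond is cut outright as I read the drawing. I write down the reaction to keep the labels straight: `C=CC[N+:7](=[CH2:5])[O-:9].FC(F)(F)C(F)(F)[CH:8]=[CH2:4]>>C=CC[N:7]1[CH2:5][C@@H:8](C(F)(F)C(F)(F)F)[CH2:4][O:9]1`.

Now the bookkeeping. In `C=CC[N+:7](=[CH2:5])[O-:9]`, C5 is a methylene carbon drawn with a double bond to N7. N7 bears a formal positive charge and an allyl group. O9 bears the formal negative charge. In `FC(F)(F)C(F)(F)[CH:8]=[CH2:4]`, C8 and C4 are joined by a double bond. C8 holds the pentafluoroethyl group and C4 is the methylene end.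

I pair the ends. C5 goes to C8. O9 goes to C4. C5-N7 drops to a single bond. C8-C4 drops to a single bond. Both formal charges are gone in `C=CC[N:7]1[CH2:5][C@@H:8](C(F)(F)C(F)(F)F)[CH2:4][O:9]1`. The product ring has five members, and the fluorinated chain stands on the carbon next to C5.

At the saddle point the reacting atoms form a ring of five atoms, and the approach is endo.

Now I need an energy, and with it a convention. For everything below, the level is B3LYP-D3(BJ)/def2-SVP in the gas phase and the energies are given in electronic energy, unless something else is named; a barrier is counted from the separated molecules.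

How high is the barrier at the geometry's own level? I take from the calculation a 1.8 kcal/mol barrier in electronic energy above the separated molecules at B3LYP-D3(BJ)/def2-SVP in the gas phase. What does ring closure give back? The two sides are linked by a -34.4 kcal/mol reaction energy in electronic energy between the separate, relaxed molecules of the two sides at B3LYP-D3(BJ)/def2-SVP in the gas phase.

What do the other levels say of the same step? I start with the same functional in its other forms. One single point yields a 9.2 kcal/mol barrier in electronic energy above the separated molecules at B3LYP/6-31G(d)//B3LYP-D3(BJ)/def2-SVP in the gas phase. In terms of the shift, set against B3LYP-D3(BJ)/def2-SVP, B3LYP/6-31G(d)//B3LYP-D3(BJ)/def2-SVP raises the barrier, counted from the separated molecules, by 7.5 kcal/mol, both in electronic energy in the gas phase.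

Next in line stands an 8.5 kcal/mol barrier in electronic energy above the separated molecules at B3LYP-D3(BJ)/def2-TZVP//B3LYP-D3(BJ)/def2-SVP in the gas phase. Here set against B3LYP-D3(BJ)/def2-SVP, B3LYP-D3(BJ)/def2-TZVP//B3LYP-D3(BJ)/def2-SVP raises the barrier, counted from the separated molecules, by 6.7 kcal/mol, both in electronic energy in the gas phase.

I move on by name. The calculation returns an 8.7 kcal/mol barrier in electronic energy above the separated molecules at M06-2X/def2-TZVP//B3LYP-D3(BJ)/def2-SVP in the gas phase. For this level, set against B3LYP-D3(BJ)/def2-SVP, M06-2X/def2-TZVP//B3LYP-D3(BJ)/def2-SVP raises the barrier, counted from the separated molecules, by 6.9 kcal/mol, both in electronic energy in the gas phase.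

Two range-separated names remain. Then comes an 8.0 kcal/mol barrier in electronic energy above the separated molecules at ωB97M-V/def2-TZVP//B3LYP-D3(BJ)/def2-SVP in the gas phase. Its shift: set against B3LYP-D3(BJ)/def2-SVP, ωB97M-V/def2-TZVP//B3LYP-D3(BJ)/def2-SVP raises the barrier, counted from the separated molecules, by 6.2 kcal/mol, both in electronic energy in the gas phase.

The remaining one has an 8.3 kcal/mol barrier in electronic energy above the separated molecules at ωB97X-D/6-311+G(d,p)//B3LYP-D3(BJ)/def2-SVP in the gas phase. To close, set against B3LYP-D3(BJ)/def2-SVP, ωB97X-D/6-311+G(d,p)//B3LYP-D3(BJ)/def2-SVP raises the barrier, counted from the separated molecules, by 6.5 kcal/mol, both in electronic energy in the gas phase.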